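In `CCC[C:9](/[CH:6]=[C:3](/C)[O:4][C:2](C)=O)=[N:1]\C>>CCC/[C:9](=[CH:6]/[C:3](C)=[O:4])[N:1](C)[C:2](C)=O` the bond N1-C2 has to form and the bond O4-C2 has to break. C2 carries a methyl group and a carbonyl oxygen, and it moves from O4 to N1. Along the chain of N1, C9, C6, C3 and O4 the remaining bonds are rewritten: N1-C9 drops to a single bond, C9-C6 rises to a double bond, C6-C3 drops to a single bond, and C3-O4 rises to a double bond. The step drawn here, read from left to right, is a 1,5-shift of an acyl group from oxygen to nitrogen.

How high is the saddle point between these two structures? And what does the word barrier mean when one saddle point carries several numbers? Energies are given in electronic energy at ωB97M-V/def2-TZVP//B3LYP-D3(BJ)/def2-SVP in the gas phase, unless something else is named, and a barrier is counted from the reactant at its lowest located minimum. The step has a barrier of 7.3 kcal/mol in electronic energy above the reactant at its lowest located minimum at ωB97M-V/def2-TZVP//B3LYP-D3(BJ)/def2-SVP in the gas phase.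

The next numbers all belong to that same saddle point. The bare electronic energy receives its vibrational correction, and the step then has a barrier of 7.5 kcal/mol in electronic energy with zero-point energy above the reactant at its lowest located minimum at ωB97M-V/def2-TZVP//B3LYP-D3(BJ)/def2-SVP in the gas phase. Thermal terms come next, and the calculation arrives at a barrier of 6.6 kcal/mol in enthalpy above the reactant at its lowest located minimum at ωB97M-V/def2-TZVP//B3LYP-D3(BJ)/def2-SVP in the gas phase.

For this step the calculation also places a barrier of 9.3 kcal/mol in free energy (harmonic, 1 atm) above the reactant at its lowest located minimum at ωB97M-V/def2-TZVP//B3LYP-D3(BJ)/def2-SVP in the gas phase. The free energy of activation is the difference in free energy between the transition state and the reactant, and it is the quantity that enters the rate constant of transition-state theory. A different treatment of the low modes gives a barrier of 8.7 kcal/mol in free energy (low modes after Grimme, 1 atm) above the reactant at its lowest located minimum at ωB97M-V/def2-TZVP//B3LYP-D3(BJ)/def2-SVP in the gas phase. The standard state is the remaining setting, and with it the step has a barrier of 9.3 kcal/mol in free energy (harmonic, 1 M) above the reactant at its lowest located minimum at ωB97M-V/def2-TZVP//B3LYP-D3(BJ)/def2-SVP in the gas phase and a barrier of 8.7 kcal/mol in free energy (low modes after Grimme, 1 M) above the reactant at its lowest located minimum at ωB97M-V/def2-TZVP//B3LYP-D3(BJ)/def2-SVP in the gas phase.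

What happens when the geometries stay fixed and the method for the energy changes? On the geometries optimised at B3LYP-D3(BJ)/def2-SVP, the saddle point's and those of the minima on both sides, the barrier in electronic energy above the reactant at its lowest located minimum in the gas phase comes to 5.9 kcal/mol at B3LYP-D3(BJ)/def2-SVP, 7.2 kcal/mol at M06-2X/6-311+G(d,p), 6.7 kcal/mol at ωB97X-D/6-311+G(d,p), 7.4 kcal/mol at ωB97X-D/def2-TZVP and 7.3 kcal/mol at ωB97M-V/def2-TZVP. Each of these values can also be set against the method that produced the geometries. For the first comparison, going from B3LYP-D3(BJ)/def2-SVP to M06-2X/6-311+G(d,p)//B3LYP-D3(BJ)/def2-SVP, in electronic energy in the gas phase, raises the barrier, counted from the reactant at its lowest located minimum, by 1.3 kcal/mol. Next, going from B3LYP-D3(BJ)/def2-SVP to ωB97X-D/6-311+G(d,p)//B3LYP-D3(BJ)/def2-SVP, in electronic energy in the gas phase, moves the barrier, counted from the reactant at its lowest located minimum, by 0.8 kcal/mol, which counts as about the same. Finally, going from B3LYP-D3(BJ)/def2-SVP to ωB97X-D/def2-TZVP//B3LYP-D3(BJ)/def2-SVP, in electronic energy in the gas phase, raises the barrier, counted from the reactant at its lowest located minimum, by 1.5 kcal/mol.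

Beyond the saddle point, the acyl group stands on N1 and O4 is a carbonyl oxygen on C3. The step leads to the product `CCC/C(=C/C(C)=O)N(C)C(C)=O`, with a reaction energy of -10.4 kcal/mol in electronic energy between the minima at the two ends of the path at ωB97M-V/def2-TZVP//B3LYP-D3(BJ)/def2-SVP in the gas phase. Beside it stands a reaction energy of -10.8 kcal/mol in electronic energy between the minima at the two ends of the path at B3LYP-D3(BJ)/def2-SVP in the gas phase.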